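At the reactant end of the path no bond has started to change, and the molecule is the intact dioxazolone `O=c1onc(-c2ccc(C(F)F)cc2)o1`. The step as drawn, with its reacting atoms labelled, is `O=[c:9]1[o:1][n:3][c:2](-[c:7]2ccc(C(F)F)cc2)[o:8]1>>O=[C:9]=[O:1].FC(F)c1cc[c:7]([N:3]=[C:2]=[O:8])cc1`. As drawn, from left to right, this step is a loss of carbon dioxide from a dioxazolone to an isocyanate (the Lossen type).

Walk round the five-membered ring of the reactant: C9, O1, N3, C2, O8, and back to C9. C9 is a carbonyl carbon: it carries an oxygen outside the ring, an atom with no label, and it stands between the ring oxygens O1 and O8. O1 is bonded to N3, so the ring holds a nitrogen-oxygen single bond. Neither O1 nor N3 carries any group beyond its two ring neighbours, and a double bond joins N3 to C2. C2 bears the one carbon substituent of the ring: a benzene ring, attached through C7. The two benzene carbons next to C7 carry hydrogen. Opposite C7, at the para position, stands a difluoromethyl group, and that group takes no part in any bond that changes.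

Now the product side. Carbon dioxide is `O=[C:9]=[O:1]`, made of C9, O1 and the unlabelled oxygen. The isocyanate is `[O:8]=[C:2]=[N:3][c:7]1ccc(C(F)F)cc1`, in which the benzene ring is attached to N3 and the chain runs N3, C2, O8.

To get from one side to the other, one bond forms and three break. C7-N3 forms: the benzene ring, with its difluoromethyl group unchanged, ends up on nitrogen. C7-C2 breaks, so C7 leaves the carbon it started on. N3-O1 breaks and C9-O8 breaks, and these two cuts open the five-membered ring and set the carbon dioxide unit free. Two other bonds change order: C2-O8 rises to a double bond in the isocyanate, and O1-C9 rises to a double bond in carbon dioxide. N3 and C2 stay bonded throughout, and C2 ends as the middle carbon of the isocyanate, with N3 on one side and O8 on the other.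

Energies are electronic, at B3LYP-D3(BJ)/def2-SVP in the gas phase, counted from the minimum at the reactant end of the path; how far a bond has come means the share made of its change in Wiberg bond order between the path's two ends. 42.4 kcal/mol up to the saddle point, -46.5 kcal/mol from end to end of the path. At the saddle point C7-N3 measures 2.15 Å (bond order 0.16), C7-C2 measures 1.53 Å (bond order 0.85), N3-O1 measures 1.93 Å (bond order 0.35) and C9-O8 measures 2.14 Å (bond order 0.19). There the four forming and breaking bonds have come 45% of their way on the mean; in its class, 65 steps computed alike, the median is 45% and eight of ten lie between 44% and 46%: this step lies at that median. Of these steps the half with a reaction energy of -46.0 kcal/mol or under has its saddle points at a median of 45%, the other half at 46%: within a point of each other: in this class the two halves do not part; this step is of the more downhill half. Its class beside two others computed alike, in the order of their median reaction energies; each gives that median and the median of how far the bonds have come at the saddle points: this step's own class, 65 steps: -46.0 kcal/mol, 45%; 142 steps of the kind a loss of carbon dioxide from a beta-lactone ([2+2] cycloreversion to an alkene): -14.7 kcal/mol, 59%; 49 steps of the kind a loss of carbon monoxide from a pyrrole-2,3-dione to an imidoylketene: +39.7 kcal/mol, 75%. Eight of ten or more of the steps of this step's class keep within one point of its median; allow for as much on a next step of the class. At the more reliable ωB97M-V/def2-TZVP the median reaction energy for the loss of carbon monoxide from a pyrrole-2,3-dione to an imidoylketene would be about +31 kcal/mol in place of +39.7 kcal/mol.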